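Start with the groups around the four-membered ring in this reaction: `N#C[C@@H:3]1[C:7](=O)[CH:2]=[C:4]1c1ncco1>>N#C/[CH:3]=[C:4](\c1ncco1)[CH:2]=[C:7]=O`. As drawn, from left to right, this step is an electrocyclic ring opening of a cyclobutenone to a vinylketene.

What sits on the ring? Its four carbons run C3, C7, C2, C4 and back to C3. C3 carries a cyano group and one hydrogen, and the drawing fixes its configuration, so C3 is a stereocentre. C7 is the carbonyl carbon, with its doubly bonded oxygen and no other substituent. C2 carries one hydrogen. C4 carries an oxazole ring, attached through the ring carbon that lies between that ring's nitrogen and its oxygen. The ring double bond is C2-C4, so C2 and C4 are the two alkene carbons of the reactant, and C7 stands between C2 and C3.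

Which bonds change? C7-C3 breaks. That bond joins the carbonyl carbon to the carbon with the cyano group, and it is the one bond lost. No other bond breaks, and none forms between atoms that were apart. C7-C2 rises to a double bond. C4-C3 rises to a double bond. C2-C4 drops to a single bond. And the two groups? The oxazole ring and the cyano group are drawn unchanged, each still bonded to its own carbon.

What is new in the product? The four-membered ring is gone and the carbons form an open chain. C7 now bears two double bonds, one to its oxygen and one to C2, and this is the ketene unit. C3 is now an alkene carbon, its stereocentre gone, and the new double bond to C4 is drawn with the cyano group cis to the oxazole ring.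

In this class one molecule passes through the saddle point; level, geometries and harmonic frequencies: B3LYP-D3(BJ)/def2-SVP; an ideal gas, 298.15 K, 1 atm; barriers count from the minimum at the reactant end of the path. From electronic to Gibbs free energy a barrier adds three changes: zero-point energy, thermal enthalpy, and entropy times minus the temperature. The barrier goes from 17.4 kcal/mol in electronic energy to 15.9 kcal/mol in free energy: by -1.5 kcal/mol. 96 reactions counted for the class: a median correction of -1.4 kcal/mol, four in five between -2.0 kcal/mol and -1.0 kcal/mol; here it lies inside that range. Among these reactions a correction of -1.4 kcal/mol brought the electronic barrier to the one in free energy, within a margin of 0.6 kcal/mol, in at least four cases in five. For this reaction the median correction gives 16.0 kcal/mol, the computed barrier 15.9 kcal/mol: a gap of 0.1 kcal/mol, inside the margin.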